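`C/[CH:8]=[C:9](\C(F)(F)F)[O:7][B:2](C)C.C[CH:6]=[O:3]`

The ring of atoms in which the bonds change runs through B2, O3, C6, C8, C9 and O7, and the step as drawn is `C/[CH:8]=[C:9](\C(F)(F)F)[O:7][B:2](C)C.C[CH:6]=[O:3]>>C[C@@H:8]([C:9](C(F)(F)F)=[O:7])[C@H:6](C)[O:3][B:2](C)C`. The step drawn here, read from left to right, is an aldol addition of a boron enolate to an aldehyde over a ring of six in which boron passes from the enolate's oxygen to the aldehyde's. Two molecules stand on the left side. The enolate has a double bond between C8 and C9, with O7 on C9 and B2 on O7. A methyl group and one hydrogen sit on C8, and the trifluoromethyl group sits on C9, on the same side of the double bond as the methyl group of C8. Two methyl groups sit on B2. The aldehyde has a double bond between C6 and O3, and C6 bears a methyl group and one hydrogen. The right side holds a single open-chain molecule, a ketone at C9 whose chain runs through C8 to C6 and ends in O3 and B2. Two bonds are new on this side: C8-C6, which joins the two carbon skeletons, and B2-O3. The O7-B2 bond is gone. C9-O7 rises to a double bond. C8-C9 drops to a single bond, and O3-C6 drops to a single bond. C8 and C6 are stereocentres in the product, each drawn with a defined configuration. The class is one in which two molecules become one; both reaction energies are taken between the separate, relaxed molecules of the two sides, the reactant side's energy being taken off the product side's; a single level serves throughout, B3LYP-D3(BJ)/def2-SVP in the gas phase, for geometries and harmonic frequencies too. A correction of +4.2 kcal/mol leads from this step's reaction energy of -24.8 kcal/mol in electronic energy to -20.6 kcal/mol with zero-point energy. Zero-point energy is what vibrations hold even at absolute zero; one molecule made from two has more vibrations than the two had together. Class aside, over 22,029 computed steps in which two molecules become one, none larger than 28 non-hydrogen atoms, the median correction is +4.5 kcal/mol, four in five from +3.4 kcal/mol to +5.6 kcal/mol; for a similar step of a class not counted here: add 4.5 kcal/mol to its electronic reaction energy; margin 1.1 kcal/mol. That margin comes from the classes counted, most of them cycloadditions, and holds less often outside them. The 54 steps counted for this class have their median correction at +4.2 kcal/mol, and four in five of the corrections lie between +3.5 kcal/mol and +4.8 kcal/mol; the step told here stands inside that range. Knowing the class sharpens the estimate: add 4.2 kcal/mol to the electronic reaction energy of a further step to reach the one with zero-point energy, margin 0.7 kcal/mol (how far that range reaches from its median); it is the correction's spread that the margin measures: how accurate the reaction energy is at this level is another matter. This step by the coarser rule: -20.3 kcal/mol, against -20.6 kcal/mol from the calculation, a gap of 0.3 kcal/mol, inside that rule's margin of 1.1 kcal/mol. The class's rule on this step: -24.8 kcal/mol plus 4.2 kcal/mol gives -20.6 kcal/mol, which is the computed value to the tenth; on this step the class's rule is the closer of the two.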